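`C1CC([C@H:3]2[c:4]3[cH:9][cH:6][cH:11][cH:2][c:8]3[CH2:5]2)C1>>C1CC(/[CH:3]=[c:4]2\[cH:9][cH:6][cH:11][cH:2][c:8]2=[CH2:5])C1`

`c1cc[c:8]2[c:4](c1)[C@H:3](c1ncco1)[CH2:5]2>>c1cc[c:8](=[CH2:5])/[c:4](=[CH:3]/c2ncco2)c1`

One class holds both reactions shown: taken from left to right as drawn, either one is an electrocyclic ring opening of a cyclobutene.

One group separates the two structures: C3 carries a cyclobutyl group in the cyclobutyl member and an oxazol-2-yl group in the oxazol-2-yl member. The cyclobutyl group is attached through one carbon of a saturated four-membered ring. The oxazol-2-yl group is attached through the five-membered ring's carbon between oxygen and nitrogen.

Left-hand side of each reaction: a benzene ring fused to a four-membered ring made up of C3, C4, C8 and C5. C4 and C8 are the two shared atoms. Right-hand side of each: one six-membered carbon ring bearing two exocyclic double bonds on neighbouring atoms, one at C4 and one at C8.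

Bond changes, the same in both members: C5-C3 breaks, which opens the four-membered ring. C4-C3 rises to a double bond. C5-C8 rises to a double bond, with C5 as the terminal methylene. C4-C8 drops to a single bond. The benzene ring is replaced by a ring drawn with two double bonds and four single bonds.

Where the group sits: directly on C3 on both sides, an atom whose bonds change. On the left, C3 is an end of the bond that breaks. On the right, it is the outer end of the C4-C3 double bond.

The level B3LYP-D3(BJ)/def2-SVP and the gas phase are common to the four reaction energies; the four numbers rest on the structures optimised at B3LYP-D3(BJ)/def2-SVP, on which the harmonic frequencies are computed at the same level; a difference of 1.0 kcal/mol or less is too close to call; above that, the lower reaction energy is the more negative or less positive one; right-hand side less left-hand side, taken between the reactant and the product, each at its lowest located minimum: that is either member's reaction energy; each free energy is that of ideal gases at 1 atm and 298.15 K.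

The reaction energies in electronic energy are 14.5 kcal/mol (the cyclobutyl member) and 6.9 kcal/mol (the oxazol-2-yl member); the two differ by 7.6 kcal/mol, with the oxazol-2-yl member the lower.

The cyclobutyl member has a reaction energy of 12.0 kcal/mol in free energy, the oxazol-2-yl member one of 5.4 kcal/mol: the oxazol-2-yl member is lower in reaction energy by 6.6 kcal/mol.

The oxazol-2-yl member's reaction energy less the cyclobutyl member's equals the energy of an exchange on paper, in which the oxazol-2-yl member's reaction runs forwards and the cyclobutyl member's backwards.

From electronic energy to free energy, -2.5 kcal/mol is the shift of the cyclobutyl member's reaction energy and -1.5 kcal/mol that of the oxazol-2-yl member's; with its sign, the difference is -7.6 kcal/mol before and -6.6 kcal/mol after the change, 1.0 kcal/mol apart.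

For 177 counted pairs from 120 reactions of the class, a pair's difference changes by a median of 0.4 kcal/mol, against 1.2 kcal/mol for a reaction energy alone, both as sizes; in eight pairs out of ten the change is 0.7 kcal/mol or less; of 114 pairs with a lower member in electronic energy, that member is still the lower in free energy in 108, the other one in none, and the call is too close in 6; this pair is one of the pairs counted for the class.

For one more pair from the class, the difference in free energy can be put equal to the one in electronic energy, a rule that is off by 0.7 kcal/mol or less eight times out of ten; the ranking is kept in 108 of 114 ranked pairs; one reaction energy alone shifts by 1.2 kcal/mol in the median, at least double the 0.4 kcal/mol of a difference; whether the harmonic treatment is right in itself, these counts do not say.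

For this pair the rule is off by 1.0 kcal/mol, a miss outside the 0.7 kcal/mol that covers eight pairs in ten; the ranking is the same both times: the oxazol-2-yl member lies lower in electronic energy and in free energy.

How often such an estimate holds was counted on some computed cases of the class; for further cases it may hold less often.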